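`CCC[C@@:6]1(C)[CH2:4][C:5](=O)[O:1]1>>CCC[C:6](C)=[CH2:4].O=[C:5]=[O:1]`

`C[C@@:6]1(c2ccc(C#N)cc2)[CH2:4][C:5](=O)[O:1]1>>C[C:6](c1ccc(C#N)cc1)=[CH2:4].O=[C:5]=[O:1]`

The two reactions shown share their class: either one, taken from left to right as drawn, is a loss of carbon dioxide from a beta-lactone ([2+2] cycloreversion to an alkene).

The single change between the two structures is the group on C6: a propyl group in the propyl member, a 4-cyanophenyl group in the 4-cyanophenyl member. On the left-hand side of each reaction stands one molecule, a beta-lactone with a four-membered ring. Its atoms, in ring order, are O1, the carbonyl carbon C5, the methylene carbon C4 and C6. On the right-hand side stand two molecules, an alkene and carbon dioxide. Two ring bonds are gone there, the same two in both members: C4-C5 breaks and C6-O1 breaks. The other two ring bonds change in kind. C4-C6 rises to a double bond, the one of the alkene, and O1-C5 rises to a double bond, one of the two in carbon dioxide. The changed group sits directly on C6, an atom whose bonds change: on the left-hand side on a ring carbon bonded to O1, on the right-hand side on one end of the alkene. In the 4-cyanophenyl member a benzene ring carbon is bonded to C6, and the cyano group stands para to that carbon. In the propyl member a chain of three carbons is bonded to C6.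

Reactants and products keep the structures optimised at B3LYP-D3(BJ)/def2-SVP, where their harmonic frequencies are computed as well; lower means more negative or less positive, and a lower member is named only where the two differ by more than 1.0 kcal/mol; a reaction energy is, for both members, the difference between the separate, relaxed molecules of the two sides, left-hand side subtracted from right-hand side; only the kind of energy changes; level and medium stay B3LYP-D3(BJ)/def2-SVP and the gas phase; each free energy is that of ideal gases at 1 atm and 298.15 K; where one molecule becomes two, vibration is traded for the free motion of a further molecule, and the entropy so gained puts the reaction energy in free energy below the electronic one. The propyl member has a reaction energy of -6.1 kcal/mol in electronic energy, the 4-cyanophenyl member one of -9.3 kcal/mol; the 4-cyanophenyl member's reaction energy is the lower of the two, by 3.2 kcal/mol. The reaction energies in free energy are -20.1 kcal/mol (the propyl member) and -22.6 kcal/mol (the 4-cyanophenyl member), so that the 4-cyanophenyl member lies 2.5 kcal/mol lower. Subtracting the propyl member's reaction energy from the 4-cyanophenyl member's gives the energy of a formal exchange: the 4-cyanophenyl member's reaction forwards, the propyl member's backwards. On going from electronic energy to free energy the reaction energy of the propyl member shifts by -14.0 kcal/mol, the one of the 4-cyanophenyl member by -13.3 kcal/mol; that takes the difference from -3.2 kcal/mol to -2.5 kcal/mol: a change of 0.7 kcal/mol. For 196 counted pairs from 106 reactions of the class, a pair's difference changes by a median of 0.4 kcal/mol, against 13.7 kcal/mol for a reaction energy alone, both as sizes; in eight pairs out of ten the change is 0.7 kcal/mol or less; 140 pairs can be ranked in electronic energy, and in free energy the ranking is unchanged in 133, reversed in none and lost, as too close, in 7; the pairs counted for the class include this pair. Looking ahead to the next pair of this class, the difference in free energy can be put equal to the one in electronic energy, a rule that is off by 0.7 kcal/mol or less eight times out of ten; the lower member stays the lower in 133 of 140 pairs that can be ranked; one reaction energy alone shifts by 13.7 kcal/mol in the median, at least double the 0.4 kcal/mol of a difference; the 0.7 kcal/mol reflects how the differences scatter, not how accurate the harmonic treatment is. This pair: a change of 0.7 kcal/mol in the difference, within the 0.7 kcal/mol that covers eight pairs in ten; and the 4-cyanophenyl member keeps the lower reaction energy from electronic energy to free energy.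

How often such an estimate holds was counted on some computed cases of the class; for further cases it may hold less often.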